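`Fc1cc(F)cc([C:1]#[N+:5][N-:8][C:7]2=[C:2]([CH3:9])CCC2)c1`

H9-C1 and H9-C9 are the two bonds to watch in `Fc1cc(F)cc([C:1]#[N+:5][N-:8][C:7]2=[C:2]([CH3:9])CCC2)c1>>Fc1cc(F)cc(/[CH:1]=[N:5]/[N:8]=[C:7]2/CCC[C:2]2=[CH2:9])c1`. The step drawn here, read from left to right, is a [1,6] shift of hydrogen from a methyl group, cis to the dipole on the far carbon of the vinyl group, to the nitrile carbon of an N-vinyl nitrile imine, giving an azine. This shift is one of two rival steps of this nitrile imine, and this calculation does not show it to beat the other, ring closure to a 4H-pyrazole.

H9-C1 is the new bond on the product side, and H9-C9 is the bond that breaks. Each side is one molecule, made of the same atoms. The reactant `[CH3:9][C:2]1=[C:7]([N-:8][N+:5]#[C:1]c2cc(F)cc(F)c2)CCC1` is neutral overall, with a plus charge drawn on N5 and a minus charge drawn on N8. C1 bears a phenyl ring with two fluorine atoms, each meta to C1, and it carries no hydrogen. N5-C1 is drawn as a triple bond on this side. The vinyl group of the dipole is the C2-C7 double bond, drawn inside a five-membered carbon ring. C9 is the methyl carbon on C2, and H9 is one of its three hydrogens. Counted along the chain, C9, C2, C7, N8, N5 and C1 make six atoms, with H9 leaving one end of that chain and arriving at the other.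

The product `[CH2:9]=[C:2]1CCC/[C:7]1=[N:8]/[N:5]=[CH:1]/c1cc(F)cc(F)c1` has no formal charges. C1 now carries the former H9, and N5-C1 is drawn as a double bond. C7-N8 rises to a double bond, which gives the azine its second carbon-nitrogen double bond. C2-C7 drops to a single bond. C9-C2 rises to a double bond, and C9 is a methylene end with two hydrogens, standing outside the ring on C2.

A reaction energy here is the product side's energy less the reactant side's, taken between the reactant and the product, each at its lowest located minimum; in this class one molecule becomes another; everything here is at B3LYP-D3(BJ)/def2-SVP in the gas phase, the geometries and harmonic frequencies too. This step's reaction energy: -21.7 kcal/mol in electronic energy, -20.9 kcal/mol with zero-point energy; the correction is +0.8 kcal/mol. Every vibration keeps some energy even at absolute zero, its zero-point energy, and the correction is the change of that energy; no molecule is gained or lost here, so the correction reflects stiffer or softer vibrations, not more or fewer of them. Class aside, over 17,607 computed steps in which one molecule becomes another, none larger than 26 non-hydrogen atoms, the median of the corrections is 0.0 kcal/mol and four in five fall between -0.9 kcal/mol and +1.9 kcal/mol; for a step whose class is not counted, that gives the rule by the count of molecules: the electronic reaction energy as it stands, margin 1.9 kcal/mol. In this class by itself 99 steps are counted: a median correction of +0.7 kcal/mol, with four in five from +0.3 kcal/mol to +1.0 kcal/mol; this step lies inside that range. With the class known, add 0.7 kcal/mol to a further step's electronic reaction energy to get the one with zero-point energy, with a margin of 0.4 kcal/mol, that range's farthest reach from its median, which covers at least four in five of the counted steps; what the margin covers is the correction's spread, not the error of a reaction energy; a class whose margin is over half of its median (0.4 kcal/mol on 0.7 kcal/mol) settles the correction's sign in four cases of five and leaves its size between +0.3 kcal/mol and +1.0 kcal/mol: the sign carries over, the amount does not. On this step the rule by the count of molecules adds nothing: -21.7 kcal/mol against -20.9 kcal/mol computed, 0.8 kcal/mol apart, inside the count's margin of 1.9 kcal/mol. The class's rule, worked likewise: -21.7 kcal/mol plus 0.7 kcal/mol gives -21.0 kcal/mol, and that lies 0.1 kcal/mol from the computed -20.9 kcal/mol, inside the class's margin of 0.4 kcal/mol; the nearer estimate is the class's. This step's electronic reaction energy is better taken from ωB97M-V/def2-TZVP, which on the same geometries gives -29.3 kcal/mol.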